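All the forecaster saw were the structures, the bonds that change, the level, the medium and the question asked; no number of the calculation reached it. The reaction as drawn is `Cc1nn(-c2ccc(C)cc2)c2nc(nc(c12)-c1c(nn(-c2ccccc2)[c:6]1[Cl:2])C)N.C[S-:4]>>c1(-n2c3nc(nc(-c4[c:6]([S:4]C)n(nc4C)-c4ccccc4)c3c(C)n2)N)ccc(cc1)C.[Cl-:2]`. As drawn, the step is an attack by an anion on an aromatic carbon that bears a halogen. In the substrate, C6 belongs to a five-membered ring with two adjacent nitrogens, and it bears Cl2. The methanethiolate carries its negative charge on S4. C6-S4 forms and C6-Cl2 breaks, so the product has a methylthio group on C6, and chloride is the second product.

The forecaster reasoned that a fairly electron-rich pyrazole ring would be a poor host for extra negative charge. The main activation was expected to come from the neighbouring ring carbon and its electron-poor pyrimidine. The forecaster argued that charge could spread into the pyrimidine nitrogens only if the two rings twisted toward coplanarity. The forecaster thought that the pyrazole methyl group and the chlorine would resist that twist. It expected the amino group to weaken the acceptor somewhat. The forecaster pictured a single transition state with sulfur entering while chloride begins to leave. In the gas phase, contacts of the bare thiolate with amino or aryl hydrogens were expected to lower the reference energy. The thiolate would have to give up its localised charge, and chloride should help as a decent leaving group. The forecaster inferred its figure for the barrier from these factors. It expected the carbon-sulfur bond at the saddle point to be substantially formed but longer than in the product. It expected the carbon-chlorine bond to be stretched clearly beyond its normal length.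

The energies and structures stem from a neural network potential named OrbMol v2. The zero is the partners' complex, in gas-phase free energy (Grimme's treatment of low modes, 298 K, 1 atm). The calculation arrives at a barrier of 9.8 kcal/mol. The blind guess of 22.0 kcal/mol for the barrier ended up 12.2 kcal/mol too high. Beside the barrier stands a -32.6 kcal/mol reaction energy from start to end of the path, with the products still together as one complex. Just one starting arrangement and conformer of the partners was followed.

Now the two bonds. GFN2-xTB supplied charges and Wiberg bond orders. On the sulfur side, the product shows C6-S4 at 1.75 Å at the path's product end. The saddle point carries a bond order of 0.36 for C6-S4 at the transition state, with a C6-S4 separation of 2.41 Å at the saddle point. The guess of 2.17 Å for C6-S4 was 0.24 Å too short. On the chlorine side, the reactant shows a C6-Cl2 length of 1.70 Å at the path's start. The saddle point carries a bond order of 0.93 for C6-Cl2 in the transition state, with C6-Cl2 of length 1.76 Å at the saddle. The guess of 2.08 Å for C6-Cl2 was 0.32 Å too long. The potential approximates ωB97M-V/def2-TZVPD. To agree with DFT on like steps, the energy of the saddle point was lowered by three tenths of a kcal/mol.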